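Two bonds have to be broken in `O=[C:5]1[CH2:8][C@:7](c2ccccc2)(c2ccoc2)[O:4]1>>O=[C:5]=[O:4].c1ccc([C:7](c2ccoc2)=[CH2:8])cc1`, C8-C5 and C7-O4, and none has to be made between atoms that start apart. The starting material is a four-membered ring of three carbons and one oxygen, with a carbonyl group built into it. C5 is the carbonyl carbon, bonded to the ring oxygen O4 and to the methylene carbon C8. C8 carries two hydrogens and no other group. Its other ring neighbour is C7, which is bonded to O4 as well and is a stereocentre. C7 carries two rings: a phenyl ring and a furan ring, the furan joined through a carbon that does not touch the furan oxygen. The reaction splits the starting material into two molecules, and the four-membered ring is gone. O4-C5 rises to a double bond, and C5 now bears two doubly bonded oxygens as the carbon of carbon dioxide. C8-C7 rises to a double bond, and the alkene that results has C8 as its methylene end and C7 as an end carrying two rings, no longer a stereocentre.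

A card (a summary in numbers, counted over reactions of one class) of this reaction's class rests on 33 reactions that we have computed ourselves; each is, as drawn, a loss of carbon dioxide from a beta-lactone ([2+2] cycloreversion to an alkene); they all start from a 4,4-disubstituted, 3-substituted, 4-substituted or 3,3,4-trisubstituted beta-lactone. Measured from the minimum at the reactant end of the path, every barrier here is an electronic energy at ωB97M-V/def2-TZVP//B3LYP-D3(BJ)/def2-SVP in the gas phase. On the card the middle eight tenths of the barriers run from 34.9 kcal/mol to 47.1 kcal/mol, around a median of 41.7 kcal/mol. Tried on its own members, each left out in turn, the median of the others misses the calculated barrier by 3.9 kcal/mol on the mean; 21% of these estimates lie within two kcal/mol. The card's estimate for this reaction, made without it, comes to 41.7 kcal/mol. The barrier that the calculation finds for this reaction is 32.5 kcal/mol. That lies under the lower end of the span of the card's middle eight tenths. The estimate missed by 9.2 kcal/mol, too high; that is larger than the card's mean error of 3.9 kcal/mol. At the saddle point, in eight of ten of the card's reactions C8-C5 measures between 1.68 Å and 1.75 Å; the card's estimate is 1.73 Å, the calculated length 1.67 Å; in eight of ten of the card's reactions C7-O4 measures between 2.19 Å and 2.30 Å; the card's estimate is 2.22 Å, the calculated length 2.30 Å.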